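`C[C:7]#[N:3].[N-:4]=[N+:6]=[NH:2]`

Five atoms carry every change in this step: N2, N6 and N4 of `[N-]=[N+]=N`, and C7 and N3 of `CC#N`. At the saddle point these five reacting atoms form a ring. The labelled reaction is `C[C:7]#[N:3].[N-:4]=[N+:6]=[NH:2]>>C[c:7]1[n:3][n:4][n:6][nH:2]1`.

Which bonds must be made? N2 bears the hydrogen at one end of the three-nitrogen chain, and N4 bears the formal negative charge at the other end. C7 is the nitrile carbon, which also holds the methyl group, and N3 is the nitrile nitrogen. The bond N2-C7 forms, and the bond N4-N3 forms. No bond is broken outright, and the product `Cc1nnn[nH]1` holds all atoms of both molecules.

What happens to the bonds that are already there? The triple bond between the nitrile carbon and its nitrogen is drawn in the product as a ring bond, and so are the two nitrogen-nitrogen bonds of the chain.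

From where is the height of the saddle point counted, and on which geometries? One convention covers what comes next: barriers are counted from the separated molecules; unless something else is named they are given in electronic energy, in the gas phase, at B3LYP-D3(BJ)/def2-SVP. The saddle point and the minima on both sides were optimised there, and every other level is a single point on those structures.

How high is the barrier at the geometry's own level? The calculation gives a 23.6 kcal/mol barrier in electronic energy above the separated molecules at B3LYP-D3(BJ)/def2-SVP in the gas phase.

What does the dispersion term contribute to that number? The same functional and basis set with the term left out give a 27.2 kcal/mol barrier in electronic energy above the separated molecules at B3LYP/def2-SVP//B3LYP-D3(BJ)/def2-SVP in the gas phase. Put as a difference, at B3LYP-D3(BJ)/def2-SVP, in electronic energy, the D3(BJ) dispersion term lowers the barrier, counted from the separated molecules, by 3.6 kcal/mol.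

What does the next functional, with its own basis set, give for the same saddle point? The calculation gives a 31.2 kcal/mol barrier in electronic energy above the separated molecules at M06-2X/def2-TZVP//B3LYP-D3(BJ)/def2-SVP in the gas phase. Against the geometry's own level, going from B3LYP-D3(BJ)/def2-SVP to M06-2X/def2-TZVP//B3LYP-D3(BJ)/def2-SVP, in electronic energy in the gas phase, raises the barrier, counted from the separated molecules, by 7.6 kcal/mol.

And the remaining functional? Here the calculation gives a 28.4 kcal/mol barrier in electronic energy above the separated molecules at ωB97M-V/def2-TZVP//B3LYP-D3(BJ)/def2-SVP in the gas phase. As for the shift, going from B3LYP-D3(BJ)/def2-SVP to ωB97M-V/def2-TZVP//B3LYP-D3(BJ)/def2-SVP, in electronic energy in the gas phase, raises the barrier, counted from the separated molecules, by 4.8 kcal/mol.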